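A: Start with the groups next to the metal. `[Pd:3]<-1(<-[P:4](C)(C)c2ccccc2)(<-[CH2:5]=[CH2:1]1)([Br:6])[c:2]1[nH]c(c(Br)c1-c1ccc(C)cc1)C(OCC)=O>>[Pd:3]1<-2([Br:6])(<-[P:4](C)(c3ccccc3)C)<-[c]3(-c4ccc(C)cc4)c(c(C(=O)OCC)[nH][c:2]32[CH2:1][CH2:5]1)Br`

B: In the starting complex Pd3 holds dimethylphenylphosphine and bromide. Beside them stands ethene, with its carbons C1 and C5, and a pyrrole ring, bonded to Pd3 through C2.

A: Arrows mark ligand atoms that lend electrons to the metal, and neighbouring carbons with arrows are held side-on as one unit. What else does the pyrrole ring carry?

B: C2 lies between the ring nitrogen, which bears a hydrogen, and a carbon carrying a phenyl ring with a methyl group. An ethyl ester sits on the carbon on the other side of that nitrogen, and a bromine atom on the carbon between the ester carbon and the methylphenyl carbon.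

A: What kind of step do we watch here?

B: As drawn, the step is an insertion of an alkene into a bond between palladium and an aryl carbon.

A: Which atoms take part?

B: As drawn, C2-C1 forms, Pd3-C1 breaks, Pd3-C2 loosens and C5-C1 drops from a double to a single bond. In the final drawing C1 is bonded to C2 and C5, and C5 to Pd3, a chain that runs from the metal through both ethene carbons to the pyrrole ring.

A: The origin of the energies and structures is OrbMol v2, a neural network potential. Does the alkene have to turn into place first?

B: At the start the alkene already lies in the plane of the other ligands, and the cost of turning it from an upright form is not counted.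

A: How do the ligands stand around Pd3?

B: At the start C2 stands across Pd3 from Br6, at the end C5 from P4; forms with the ligands rearranged were not computed.

A: Where does the pyrrole ring finish?

B: The ring that moved stays on Pd3 at the end, side-on through C2 and its neighbour.

A: Take the shape at the three points. How far has the carbon-carbon bond come?

B: C2-C1 is 1.92 Å in the transition state, against 2.69 Å before the step and 1.50 Å after the step. Before the step C5-C1 is 1.35 Å, at the transition state 1.42 Å, after the step 1.52 Å.

A: And the contacts to the metal?

B: Pd3-C2 runs from 2.00 Å before the step to 2.08 Å in the transition state. Pd3-C1 passes from 2.37 Å through 2.43 Å at the saddle to 2.72 Å.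

A: What about the other ethene carbon?

B: Pd3-C5 is 2.09 Å at the transition state and 2.03 Å after the step.

A: And the remaining ligands?

B: Pd3-P4 reads 2.32 Å at the saddle, against 2.28 Å before the step and 2.41 Å after the step. At the saddle point Pd3-Br6 measures 2.47 Å; it is 2.52 Å before the step and 2.44 Å after the step.

A: How does the angle between them go?

B: The angle P4-Pd3-Br6 reads 89° in the transition structure, against 86° before the step and 91° after the step.

A: OrbMol v2 approximates ωB97M-V/def2-TZVPD, and a small network trained at this level on similar steps corrected its electronic energies. Now the energies: how tall is the step?

B: Counting starts at the starting form, with gas-phase electronic energy. The step carries an activation barrier of 14.3 kcal/mol.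

A: The barrier is that of one initial conformer. Where does the step finish in energy?

B: Counted from the start, the final form is 2.7 kcal/mol lower. The final form faces a barrier of 17.0 kcal/mol for the way back.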